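Which bonds have to be made and broken between the labelled atoms? Read them off the reaction as drawn: `C/[N+:2]([CH2-:4])=[CH:3]\[C:7](C)=O.CC[C:6]#[C:1]C>>CC[C:6]1=[C:1](C)[CH2:4][N:2](C)[C@@H:3]1[C:7](C)=O`. As drawn, from left to right, this step is a 1,3-dipolar cycloaddition of an azomethine ylide to an alkyne. C3-C6 and C4-C1 have to be made. Nothing is drawn as broken outright: C6-C1 is a triple bond in the alkyne and a double bond in the product, and N2-C3 goes from a double bond to a single bond. What are the two molecules? The ylide has N2 at its centre, with a formal positive charge and a methyl group. On one side N2 carries C4, a methylene end with a formal negative charge. On the other side a double bond joins N2 to C3, which bears one hydrogen and an acetyl group, attached through C7. And the alkyne? C6 bears an ethyl group and C1 a methyl group. What is new in the product? You now have a five-membered ring of N2, C3, C6, C1 and C4. C3 has become a stereocentre bearing its hydrogen and the acetyl group, and N2 is neutral. Harmonic frequencies, geometries and energies all come from B3LYP-D3(BJ)/def2-SVP, gas phase; both barriers are heights above the separated molecules; throughout this class two molecules meet at the saddle point. To the electronic barrier is added the change in zero-point energy, the energy that a molecule's vibrations keep even at absolute zero. This step's barrier goes from 4.3 kcal/mol in electronic energy to 5.6 kcal/mol with zero-point energy: by +1.3 kcal/mol. 209 steps of the class are counted: their median correction is +1.2 kcal/mol, and four of five run from +0.7 kcal/mol to +1.6 kcal/mol; this step's correction lies inside that range. With only the electronic barrier of a further step in hand: add 1.2 kcal/mol, keep 0.5 kcal/mol as margin; at least four of five counted steps lay inside. For this step the sum is 5.5 kcal/mol, the computed barrier 5.6 kcal/mol: a gap of 0.1 kcal/mol, inside the margin.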